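`COC(=O)[N:1]=[N+:6]=[N-:7].CC(=O)[C:5](C)=[CH2:4]`

Let us start with what sits where on the board. The azide chain runs N1, N6, N7, and N1 at its end carries a methoxycarbonyl group, so the ester group is bonded straight to that nitrogen. N6 in the middle holds the formal positive charge, and N7 at the far end holds the formal negative charge and carries no group at all. The second molecule is an alkene, with C5 and C4 joined by the double bond. C4 is a bare methylene end with its two hydrogens. C5 carries two groups, a methyl group and an acetyl group, so the carbonyl group of the ketone is attached directly to an alkene carbon. Written out with the reacting atoms labelled, the reaction on our board is `COC(=O)[N:1]=[N+:6]=[N-:7].CC(=O)[C:5](C)=[CH2:4]>>COC(=O)[N:1]1[N:6]=[N:7][CH2:4][C@@:5]1(C)C(C)=O`.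

As drawn, from left to right, this step is a 1,3-dipolar cycloaddition of an azide to an alkene.

Now we read the changes off the two drawings. Two bonds form, N1-C5 and N7-C4, and these tie the two molecules into one. C5-C4 drops to a single bond, and N1-N6 drops to a single bond as well. The drawn product holds a ring of five atoms. Going round it we meet N1, N6, N7, C4 and C5, and C5 is bonded back to N1. The ester group on N1 and the acetyl group on C5 now stand on neighbouring ring atoms. C5 ends up with four different groups on it.

What we want now is the path that joins these two drawings. The level is B3LYP-D3(BJ)/def2-SVP in the gas phase, the energies are given in electronic energy and a barrier is counted from the complex of the two partners, unless something else is named. Bond orders are Wiberg bond orders in the IAO basis. The path runs in one stage.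

We keep our eyes on N1-C5 and N7-C4, and once 25% of the stretch of the path in which the bonds change lies behind, the electronic energy at B3LYP-D3(BJ)/def2-SVP in the gas phase has come to 16.1 kcal/mol above the complex of the two partners; N1-C5 measures 2.37 Å (bond order 0.12), N7-C4 measures 2.28 Å (0.21).

Where does the transition state lie? The transition state comes at 43% of the stretch of the path in which the bonds change.

How high does it stand? The calculation finds a barrier of 18.3 kcal/mol in electronic energy above the complex of the two partners at B3LYP-D3(BJ)/def2-SVP in the gas phase, and beside it stands a barrier of 23.7 kcal/mol in electronic energy above the complex of the two partners at ωB97M-V/def2-TZVP//B3LYP-D3(BJ)/def2-SVP in the gas phase.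

How far have the two forming bonds come at that transition state? The two forming bonds have made 35% of their change in bond order at the transition state, on average: by that measure (under 40% early, over 60% late) it is early; where it lies on the way, in per cent of the stretch, is another measure.

Then we return to N1-C5 and N7-C4, and once 50% of the stretch of the path in which the bonds change lies behind, the electronic energy at B3LYP-D3(BJ)/def2-SVP in the gas phase has come to 17.8 kcal/mol above the complex of the two partners; N1-C5 measures 2.17 Å (bond order 0.32), N7-C4 measures 1.94 Å (0.53).

The point at 50% of that stretch is not the path's end: its energy stands 37.9 kcal/mol above the minimum at the product end of the path. The calculation gives a -20.1 kcal/mol reaction energy in electronic energy between the minima at the two ends of the path at B3LYP-D3(BJ)/def2-SVP in the gas phase.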